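Both paths start from one and the same four-membered ring, `C[Si](C)(C)[C:5]1=[CH:4][C:9](=O)[C@@H:2]1F`, and the drawings open it in the same way. Going round the ring, C5 carries the trimethylsilyl group, C4 carries a hydrogen and is double-bonded to C5, C9 is the carbonyl carbon, and C2 carries the fluorine and a hydrogen and is bonded to both C9 and C5. Written out as reactions, the Z-alkene path is `C[Si](C)(C)[C:5]1=[CH:4][C:9](=O)[C@@H:2]1F>>C[Si](C)(C)/[C:5]([CH:4]=[C:9]=O)=[CH:2]\F` and the E-alkene path is `C[Si](C)(C)[C:5]1=[CH:4][C:9](=O)[C@@H:2]1F>>C[Si](C)(C)/[C:5]([CH:4]=[C:9]=O)=[CH:2]/F`.

Look at what the arrows have to do. In each drawing C9-C2 breaks. In the same step C4-C5 drops to a single bond, C5-C2 rises to a double bond and C9-C4 rises to a double bond. C9 ends up as the central carbon of a ketene on an open chain. The bonds are the same on both paths, so they give no way to tell the two apart. What differs is the name of the new alkene: the fluorine on C2 can land on either side of the C5-C2 double bond, giving the Z-alkene `C[Si](C)(C)/C(C=C=O)=C\F` or the E-alkene `C[Si](C)(C)/C(C=C=O)=C/F`.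

For a chemist who wants one alkene, three questions are open. Where along each path does the transition state lie? How high is each barrier, and how large is the gap between them? And what differs between the two transition states?

Start with the position on the path: the transition state is central in both paths.

Now the heights. Unless something else is named, an energy here is an electronic energy at ωB97M-V/def2-TZVP on geometries from B3LYP-D3(BJ)/def2-SVP in the gas phase and a barrier is counted from the reactant at its lowest located minimum. With both paths starting from the one ring, from the E-alkene path to the Z-alkene path the barrier in electronic energy above the reactant at its lowest located minimum at ωB97M-V/def2-TZVP//B3LYP-D3(BJ)/def2-SVP in the gas phase goes down by 13.6 kcal/mol, from 38.9 kcal/mol to 25.3 kcal/mol. On the fork itself, the Z-alkene path is favoured over the E-alkene path, of the paths computed.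

Where do the two transition states differ? The bond that breaks and the charges on the ring carbons are the places to look. The bond orders are of Wiberg's kind, in the IAO basis and the charges are IAO charges, at B3LYP-D3(BJ)/def2-SVP. The two paths are about the same in the share of its change in bond order that C9-C2 has made and the charge on C2, all at the transition state.

Next comes C9, the carbonyl carbon at the breaking C9-C2 bond. Set side by side, the charge on C9 at the Z-alkene transition state, 0.36 e, is more negative than that at the E-alkene transition state, 0.39 e.

The products stand at the other end of each path, and a chemist will want them beside the barriers. For this pair of alkenes, the reaction energy in electronic energy between the reactant and the product, each at its lowest located minimum at ωB97M-V/def2-TZVP//B3LYP-D3(BJ)/def2-SVP in the gas phase on the Z-alkene path, -1.2 kcal/mol, is higher than that on the E-alkene path, -4.3 kcal/mol.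

The calculation that supplied the geometries carries its own pair of barriers, and a reader can set them beside the pair above. The barrier in electronic energy above the reactant at its lowest located minimum at B3LYP-D3(BJ)/def2-SVP in the gas phase on the Z-alkene path, 21.3 kcal/mol, is lower than that on the E-alkene path, 35.8 kcal/mol.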